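I start at the reactant end of the path. The step as drawn is `FC(F)[N+:6]([CH-:9][CH:8]=[CH2:2])=[CH2:4]>>FC(F)[N:6]1[CH:9]=[CH:8][CH2:2][CH2:4]1`. As drawn, from left to right, this step is a 1,5-electrocyclisation of a C-vinyl azomethine ylide.

I read the left side atom by atom. Five atoms make the chain I care about: C4, N6, C9, C8, C2. C4 is a methylene end, double-bonded to N6. N6 carries the formal positive charge and also bears the difluoromethyl group. C9 carries one hydrogen and the formal negative charge. C9 is single-bonded to N6 and to C8. C8 is double-bonded to C2, and C2 is the other methylene end. C4 and C2 share no bond on this side.

Now the right side. The product holds a five-membered ring. Its atoms are N6, C9, C8, C2 and C4. One new bond is drawn: C4-C2 forms. N6-C4 drops to a single bond. C8-C2 drops to a single bond. C9-C8 rises to a double bond. N6 and C9 carry no formal charge on this side, and the difluoromethyl group still stands on N6. That is my reading of the drawing, and I commit to it.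

The structures alone give me no heights, so I turn to the calculation. I fix the terms: what follows is electronic energy at B3LYP-D3(BJ)/def2-SVP in the gas phase wherever nothing else is named, with each barrier counted from the minimum at the reactant end of the path. Bond orders are Wiberg bond orders in the IAO basis. The path runs in one stage.

I take the open points in turn. Where does the transition state lie? The transition state comes at 33% of the stretch of the path in which the bonds change. How far has the bond change come at that transition state? Judged by how far the bond change has come at the transition state, 30% (under 40% early, over 60% late), the transition state is early; the per cent of the stretch says where it lies on the way, which is another measure. How high is the climb to it? The calculation assigns the step an 8.2 kcal/mol barrier in electronic energy above the minimum at the reactant end of the path at B3LYP-D3(BJ)/def2-SVP in the gas phase. Beside it stands a 6.7 kcal/mol barrier in electronic energy above the minimum at the reactant end of the path at ωB97M-V/def2-TZVP//B3LYP-D3(BJ)/def2-SVP in the gas phase.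

I look at C4 and C2 now. How far apart are they on the path? 33% into the stretch of the path in which the bonds change, the electronic energy at B3LYP-D3(BJ)/def2-SVP in the gas phase stands at 8.2 kcal/mol above the minimum at the reactant end of the path; C4-C2 is 2.53 Å long (bond order 0.44). Where does C4-C2 get to the middle of its change? C4-C2 reaches half of its change at 48% of the stretch of the path in which the bonds change.

I stay with C4-C2. How long is it at the next point I read? 96% into the stretch of the path in which the bonds change, the electronic energy at B3LYP-D3(BJ)/def2-SVP in the gas phase stands at 30.9 kcal/mol below the minimum at the reactant end of the path; C4-C2 is 1.79 Å long (bond order 0.95). The point at 96% of that stretch is not the path's end: its energy stands 14.7 kcal/mol above the minimum at the product end of the path. In the calculation, the step has a reaction energy in electronic energy between the minima at the two ends of the path at B3LYP-D3(BJ)/def2-SVP in the gas phase that comes to -45.6 kcal/mol.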